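The bonds to be made and broken are read from the reaction as drawn, `COC(=O)[C:4](/[CH:2]=[N:3]/c1cccc(F)c1)=[N+:1]=[N-:6]>>COC(=O)[c:4]1[cH:2][n:3](-c2cccc(F)c2)[n:6][n:1]1`.

As drawn, from left to right, this step is a ring closure of an alpha-diazoimine to a 1,2,3-triazole.

The new bond on the product side is N3-N6, between the imine nitrogen and the terminal nitrogen of the diazo group, and the drawing marks no link between two atoms as gone. The reactant is an open chain. C4 carries the methyl ester group and the diazo group, whose inner nitrogen N1 bears a formal positive charge and whose terminal nitrogen N6 bears a formal negative charge. C4 is also bonded to C2, a carbon with one hydrogen, and C2 is joined to N3 by a double bond. N3 carries a fluorophenyl ring, with the fluorine meta to the nitrogen. The product is a five-membered ring of two carbons and three nitrogens, and it is drawn with no formal charges. In that ring, N6 is bonded to both N3 and N1, and N1 is bonded to C4. N3, bonded to C2 and to the fluorophenyl ring, takes N6 as its third partner. C2-C4, a single bond in the reactant, gains double-bond character in the ring. N3-C2, drawn double in the reactant, stands in the product as a ring bond of the triazole. N1-N6 is drawn within the diazo group on one side and within the ring on the other.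

Electronic energies in the gas phase are used throughout; the geometries come from B3LYP-D3(BJ)/def2-SVP and stay the same at both levels; a reaction energy is the difference between the reactant and the product, each at its lowest located minimum. At B3LYP-D3(BJ)/def2-SVP this step's reaction energy is -13.2 kcal/mol; at B3LYP-D3(BJ)/def2-TZVP it is -11.1 kcal/mol: a shift of +2.1 kcal/mol. For this class (92 counted steps), the shift has a median of +2.3 kcal/mol, eight of ten from +1.9 kcal/mol to +2.8 kcal/mol; this step, one of those counted, lies inside that span. With a further step of this class in hand, add 2.3 kcal/mol to its reaction energy at B3LYP-D3(BJ)/def2-SVP to estimate the one at B3LYP-D3(BJ)/def2-TZVP, usually to within 0.5 kcal/mol (how far that span reaches from its median); such a margin covers the move from one level to the other and says nothing of the error left at the second. On this step: -13.2 kcal/mol plus 2.3 kcal/mol gives -10.9 kcal/mol, against -11.1 kcal/mol at B3LYP-D3(BJ)/def2-TZVP, a gap of 0.2 kcal/mol, inside the margin.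

How often such an estimate holds was counted on some computed cases of the class; for further cases it may hold less often.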